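Which groups sit at the reacting atoms of `COCC[CH2:1][C:2](=[O:7])[N-:9][N+:4](C)(C)C>>COCC[CH2:1][N:9]=[C:2]=[O:7].C[N:4](C)C`?

The step drawn here, read from left to right, is a Curtius-type rearrangement of an N-acyl aminimide, the carbon group passing from the acyl carbon to nitrogen as the tertiary amine leaves.

The left side is a single molecule with two formal charges on neighbouring atoms: minus on N9 and plus on N4. N4 carries three methyl groups besides N9. The other neighbour of N9 is the acyl carbon C2, which bears the carbonyl oxygen O7 and the methylene carbon C1. From C1 a chain runs through two further methylene groups to a methoxy group.

Which bonds change between these atoms? C1-C2 breaks and C1-N9 forms. N9-N4 breaks as well. C2-N9 rises to a double bond. Two bonds break in the drawing and one forms.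

What stands on the right? There are two molecules, neither with a formal charge. One is trimethylamine, built around N4. The other is an isocyanate, in which C2 lies between N9 and O7 with a double bond to each, and N9 carries C1.

Every barrier is taken from the reactant at its lowest located minimum; the barriers told here are electronic energies, all at B3LYP-D3(BJ)/def2-SVP; every structure stays as optimised in the gas phase; a solvent model changes the energy alone. This step's barrier stands at 32.6 kcal/mol in the gas phase and at 35.7 kcal/mol in a conductor-like polarizable continuum model of toluene, and the shift is +3.1 kcal/mol. With 33 steps of this class counted, the barrier shifts by a median of +2.9 kcal/mol, in eight of ten steps by +2.3 kcal/mol to +3.2 kcal/mol; this step does not belong to those counted and lies within that span. For a further step that belongs to this class, the barrier in the gas phase plus 2.9 kcal/mol serves as the estimate of the one in the conductor-like model of toluene, in most cases within 0.6 kcal/mol, the farthest that the span runs from its median; the margin speaks of the shift alone and leaves open whether the continuum model is right. On the present step 32.6 kcal/mol plus 2.9 kcal/mol comes out at 35.5 kcal/mol; computed in the conductor-like model of toluene, the barrier is 35.7 kcal/mol, and that leaves 0.2 kcal/mol, inside the margin; with nothing added the gap would be 3.1 kcal/mol.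

How often such an estimate holds was counted on some computed cases of the class; for further cases it may hold less often.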